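Let us start with what you can read off the drawing. The reactant is `C1[C@H]2[C@@H:8]([CH:5]=[CH:3]1)[C@H:2]2[CH3:7]`, a three-membered ring fused onto a five-membered ring. C2 and C8 are two corners of the small ring. C2 carries the methyl carbon C7, and H7 is one of the hydrogens on C7. C8 sits next to the ring double bond, which joins C5 and C3. The product is `C1[C@H]([CH:2]=[CH2:7])[CH:8]=[CH:5][CH2:3]1`, a five-membered ring bearing a vinyl group.

Which bonds must change? C7-H7 breaks. C3-H7 forms. C2-C8 breaks, and with it the small ring is gone. C7-C2 rises to a double bond, C5-C8 rises to a double bond, and C3-C5 drops to a single bond. Count the reacting atoms round, H7, C7, C2, C8, C5 and C3, and you have a ring of six atoms at the transition state.

What would you expect with nothing but these structures? The forecaster pictured the six atoms as one cyclic array and expected all the changes to pass through a single transition state with no intermediate. The forecaster reasoned that opening the small ring should give a driving force that pulls the transition state forward. It thought, however, that a hydrogen passing between two carbons would need a fairly symmetric arrangement, so it guessed a central transition state. On the height, the forecaster argued that the rigid fused rings should hold the methyl group near C3, and it expected this to trim the usual cost of such a hydrogen shift. On the sequence, the forecaster held that the weak bond of the small ring should stretch well ahead of the hydrogen transfer. It reasoned that loosening this bond would make C7 ready to give up its hydrogen, while the carbon-hydrogen bond should let go only once C3 is ready to take it.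

Now walk along the path. Two conventions come in here: energies are given in electronic energy at B3LYP-D3(BJ)/def2-SVP in the gas phase, unless something else is named, and a barrier is counted from the minimum at the reactant end of the path, and the bond orders are of Wiberg's kind, in the IAO basis.

Look at the hydrogen between its two carbons and at the opening side of the small ring. In the calculation, 50% into the stretch of the path in which the bonds change, the electronic energy at B3LYP-D3(BJ)/def2-SVP in the gas phase stands at 37.9 kcal/mol above the minimum at the reactant end of the path; C3-H7 is 1.67 Å long (bond order 0.21), C7-H7 is 1.21 Å long (0.71), C2-C8 is 2.05 Å long (0.52).

Where is the top? According to the calculation, the transition state lies at 59% of the stretch of the path in which the bonds change. On its position, the blind forecast that the transition state would be central holds: judged by how far the bond changes have come, the transition state is central.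

How high is it? The calculation gives a barrier of 41.1 kcal/mol in electronic energy above the minimum at the reactant end of the path at B3LYP-D3(BJ)/def2-SVP in the gas phase. Beside it stands a barrier of 45.5 kcal/mol in electronic energy above the minimum at the reactant end of the path at ωB97M-V/def2-TZVP//B3LYP-D3(BJ)/def2-SVP in the gas phase. On the height, the blind forecast of 31.0 kcal/mol for the barrier in electronic energy above the minimum at the reactant end of the path at B3LYP-D3(BJ)/def2-SVP in the gas phase came out 10.1 kcal/mol too low.

Next, go to the product end and look at the same three distances again. In the calculation, 97% into the stretch of the path in which the bonds change, the electronic energy at B3LYP-D3(BJ)/def2-SVP in the gas phase stands at 17.4 kcal/mol above the minimum at the reactant end of the path; C3-H7 is 1.12 Å long (bond order 0.88), C7-H7 is 2.02 Å long (0.04), C2-C8 is 2.19 Å long (0.08).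

Does anything interrupt the way between the two ends? On the shape of the path, the blind forecast that the path would run in one stage holds: the path runs in one stage.

And which bond goes when? On the sequence, the forecast that C2-C8 would change before C7-H7 along the path has the numbers leaning for it: halfway through the stretch in which the bonds change they put C2-C8 ahead, though not by enough on every measure for a firm call.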